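`C[C:5]#[N+:2][N-:4]c1ccccc1.c1csc([C:3]#[CH:8])c1>>C[c:5]1[n:2][n:4](-c2ccccc2)[c:3](-c2cccs2)[cH:8]1`

`C[C:5]#[N+:2][N-:4]c1ccccc1.CCO[C:3]#[CH:8]>>CCO[c:3]1[n:4](-c2ccccc2)[n:2][c:5](C)[cH:8]1`

Taken from left to right as drawn, each of the two reactions is a 1,3-dipolar cycloaddition of a nitrile imine to an alkyne.

Both reactions have the same left-hand partner, `C[C:5]#[N+:2][N-:4]c1ccccc1`, a nitrile imine: a methyl group on C5, a phenyl group on N4, and N2 between them, with a triple bond C5-N2, a formal positive charge on N2 and a formal negative charge on N4. The other partner is a terminal alkyne with the triple bond C8-C3 and a hydrogen on C8: `c1csc([C:3]#[CH:8])c1` in the 2-thienyl member, `CCO[C:3]#[CH:8]` in the ethoxy member. The right-hand side of each reaction is one molecule, a pyrazole with a five-membered ring: `C[c:5]1[n:2][n:4](-c2ccccc2)[c:3](-c2cccs2)[cH:8]1` in the 2-thienyl member, `CCO[c:3]1[n:4](-c2ccccc2)[n:2][c:5](C)[cH:8]1` in the ethoxy member. In both members two bonds form, C5-C8 and N4-C3, and they close the ring of C5, N2, N4, C3 and C8. No bond between these atoms is gone: C5-N2 and C8-C3, triple bonds on the left-hand side, stand as ring bonds on the right-hand side, where the formal charges on N2 and N4 are absent. The one group changed is the substituent on C3: a 2-thienyl group, joined through a ring carbon, in the 2-thienyl member, and an ethoxy group, joined through its oxygen, in the ethoxy member. On both sides the group sits on C3, an atom of the new bond N4-C3, and one atom away from C8, an atom of the new bond C5-C8.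

A reaction energy is, for both members, the difference between the separate, relaxed molecules of the two sides, left-hand side subtracted from right-hand side; two reaction energies within 1.0 kcal/mol of each other are too close to call; otherwise the more negative one is named as the lower; reactants and products keep the structures optimised at B3LYP-D3(BJ)/def2-SVP, where their harmonic frequencies are computed as well; only the kind of energy changes; level and medium stay B3LYP-D3(BJ)/def2-SVP and the gas phase; a molecule's zero-point-corrected energy takes in, beside the electronic energy, the energy that its harmonic vibrations keep at absolute zero.

Taken in electronic energy, the reaction energy is -104.9 kcal/mol in the 2-thienyl member's case and -113.5 kcal/mol in the ethoxy member's: the ethoxy member is lower in reaction energy by 8.6 kcal/mol.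

In the zero-point-corrected energy the 2-thienyl member shows a reaction energy of -99.5 kcal/mol, the ethoxy member one of -107.9 kcal/mol; the two differ by 8.4 kcal/mol, with the ethoxy member the lower.

Subtracting the 2-thienyl member's reaction energy from the ethoxy member's gives the energy of a formal exchange: the ethoxy member's reaction forwards, the 2-thienyl member's backwards.

The shifts from electronic energy to the zero-point-corrected energy are +5.4 kcal/mol (the 2-thienyl member) and +5.6 kcal/mol (the ethoxy member); the difference was -8.6 kcal/mol and becomes -8.4 kcal/mol: a change of 0.2 kcal/mol.

Within the class (190 counted pairs from 199 reactions), signs aside, the median is 5.9 kcal/mol for a reaction energy's shift and 0.1 kcal/mol for a difference's change, and 0.4 kcal/mol bounds the change in eight pairs out of ten; for the 136 pairs that can be ranked in electronic energy, the ranking in the zero-point-corrected energy is the same in 135, reversed in none and too close to call in 1; this pair is one of the pairs counted for the class.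

Given a further pair from this class, no correction is applied: the difference in electronic energy is taken over in the zero-point-corrected energy, and eight times out of ten that misses by 0.4 kcal/mol or less; in 135 of the 136 ranked pairs the lower member stays the same; single reaction energies are shifted at least twice as much, 5.9 kcal/mol against 0.1 kcal/mol in the median; the accuracy of the harmonic treatment is not what these counts test.

Held against that rule, this pair's difference changes by 0.2 kcal/mol, within the rule's 0.4 kcal/mol; in electronic energy as in the zero-point-corrected energy, the lower reaction energy belongs to the ethoxy member.

How often such an estimate holds was counted on some computed cases of the class; for further cases it may hold less often.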